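In `C[C:4](=[CH:6][CH-:7][N+:3](c1cccc(Cl)c1)=[CH2:1])[CH3:10]>>C[C:4](/[CH:6]=[CH:7]\[N:3](c1cccc(Cl)c1)[CH3:1])=[CH2:10]`, the bond to be made is H10-C1 and the bond to be broken is H10-C10.

As drawn, from left to right, this step is a [1,6] shift of hydrogen from a methyl group, cis to the dipole on the far carbon of the vinyl group, to the methylene end of a vinyl azomethine ylide, giving an N-methyl-1-aminodiene.

What is the reactant? It is one neutral molecule with two formal charges: positive on N3 and negative on C7. N3 carries a double bond to the methylene carbon C1, a single bond to C7, and a phenyl ring with a chlorine meta to the nitrogen. C7 is joined to C6, and C6 is double-bonded to C4. C4 bears two methyl groups, and C10 is one of them.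

What lies between the two ends of the shift? H10 starts as one of the three hydrogens on C10, and C1 bears two hydrogens. The chain from C10 to C1 runs through four atoms: C4, C6, C7 and N3.

What is new in the product? C10-C4 rises to a double bond, and C10 is a methylene end. C6-C7 rises to a double bond, with N3 and C4 cis across it. C4-C6 and N3-C1 each drop to a single bond. C1 is a methyl group on N3, and neither N3 nor C7 bears a formal charge.

In the steps of this class one molecule passes through the saddle point; either barrier is a height above the reactant at its lowest located minimum; energies, harmonic frequencies and geometries are from B3LYP-D3(BJ)/def2-SVP, gas phase. At absolute zero the vibrations still hold energy, the zero-point energy; its change up to the saddle point corrects the electronic barrier. This step's barrier is 4.0 kcal/mol in electronic energy and 2.7 kcal/mol with zero-point energy: a correction of -1.3 kcal/mol. Counted over 127 of the class's steps, the correction has a median of -1.6 kcal/mol; the middle four fifths reach from -2.1 kcal/mol to -1.2 kcal/mol; the step told here lies inside that range. On a further step of the class take 1.6 kcal/mol off the electronic barrier and keep a margin of 0.5 kcal/mol: that held in at least four of five counted steps. 4.0 kcal/mol less 1.6 kcal/mol leaves 2.4 kcal/mol; computed: 2.7 kcal/mol; the gap, 0.3 kcal/mol, lies inside the margin.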